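What sits on the reacting atoms as drawn? One molecule is `C1CC1[N+:6](=[CH2:5])[O-:1]`. Its C5 is a bare methylene end, O1 carries the formal negative charge, and N6 between them has the formal positive charge and a cyclopropyl group. The other molecule is `C[C:9]#[C:3]C1CCC1`. A triple bond joins C9, which carries a methyl group, to C3, which carries a cyclobutyl group.

Each end of the first molecule can reach either alkyne carbon, and that gives a fork. Path 2 is drawn as `C1CC1[N+:6](=[CH2:5])[O-:1].C[C:9]#[C:3]C1CCC1>>C[C:9]1=[C:3](C2CCC2)[CH2:5][N:6](C2CC2)[O:1]1`. Here C5-C3 forms and O1-C9 forms. Path 1 is drawn as `C1CC1[N+:6](=[CH2:5])[O-:1].C[C:9]#[C:3]C1CCC1>>C[C:9]1=[C:3](C2CCC2)[O:1][N:6](C2CC2)[CH2:5]1`. Here C5-C9 forms and O1-C3 forms. The two products, `C[C:9]1=[C:3](C2CCC2)[CH2:5][N:6](C2CC2)[O:1]1` and `C[C:9]1=[C:3](C2CCC2)[O:1][N:6](C2CC2)[CH2:5]1`, each hold a five-membered ring with C5, N6, O1, C3 and C9 in it, and in each C5-N6 drops to a single bond and C3-C9 drops to a double bond. They differ in one thing only: in path 2 the cyclobutyl group stands on the ring carbon bonded to C5 and the methyl group on the carbon bonded to O1, and in path 1 these two places are exchanged.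

What could tell the two apart before any calculation? The forecaster reasoned that the alkyne would be essentially unpolarized, with two similar alkyl groups on its ends. It thought that orbital coefficients would give little reason to favour either orientation, and that the decision would rest on how the groups meet. The forecaster judged that C5, with the substituted nitrogen behind it, would be the more encumbered end of the dipole and that O1 would be the slim end. It argued that path 2 would press C5 against the cyclobutyl-bearing C3, with the cyclopropyl group on N6 close by. It reasoned that path 1 would send the slim oxygen to C3 and let C5 approach the methyl-bearing C9. The forecaster expected that path 1 would have the lower barrier.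

The setting, unless another is named: electronic energy, ωB97M-V/def2-TZVP//B3LYP-D3(BJ)/def2-SVP, the gas phase, with a barrier measured from the separated molecules. The blind forecast that path 1 would have the lower barrier does not hold: the barrier in electronic energy above the separated molecules at ωB97M-V/def2-TZVP//B3LYP-D3(BJ)/def2-SVP in the gas phase on path 1, 15.4 kcal/mol, and that on path 2, 14.6 kcal/mol, are about the same.

How wide is that gap? The barrier in electronic energy above the separated molecules at ωB97M-V/def2-TZVP//B3LYP-D3(BJ)/def2-SVP in the gas phase of path 2 and that of path 1 lie 0.8 kcal/mol apart, which counts as about the same. Is a gap of that size enough to separate them? Path 2 and path 1 lie too close to name a winner.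

Next comes the inside of the two transition states, each a ring of five reacting atoms. Bond orders are Wiberg bond orders in the IAO basis and charges are IAO charges, at B3LYP-D3(BJ)/def2-SVP. On position along the path, the transition state is early in both paths. Do the forming bonds or the atoms of the other partner separate the paths? The two paths are about the same in the mean share of their change in bond order that the two forming bonds have made, the charge on C5, the charge on O1 and the synchronicity, all at the transition state.

That leaves the alkyne carbons, where the labels swap roles. In path 1, C9 is the carbon meeting C5 and C3 is the carbon meeting O1. The calculation shows C9 with a charge of -0.09 e at the transition state of path 1 and C3 with a charge of 0.00 e. In path 2, C3 meets C5 and C9 meets O1. The optimised structure here has C3 with a charge of -0.11 e at the transition state of path 2 and C9 with a charge of 0.01 e. Does charge on the alkyne sit with a particular substituent, or with the partner that a carbon meets? The reader can set these four values side by side.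

Do the products set the paths apart? The reaction energy in electronic energy between the separate, relaxed molecules of the two sides at ωB97M-V/def2-TZVP//B3LYP-D3(BJ)/def2-SVP in the gas phase on path 1, -50.7 kcal/mol, and that on path 2, -50.6 kcal/mol, are about the same.

And with the energy taken from the method that gave the geometries? The barrier in electronic energy above the separated molecules at B3LYP-D3(BJ)/def2-SVP in the gas phase on path 1, 10.4 kcal/mol, and that on path 2, 10.0 kcal/mol, are about the same.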